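`CC(C)[n:8]1[n:1][n:5][c:3](C(F)(F)F)[n:7]1`

An isopropyl group sits on N8 and a trifluoromethyl group on C3, and N7 links these two atoms. N1 is bound to N8 and N5 to C3, which closes the ring. The reactant is a five-membered ring of four nitrogen atoms and one carbon atom. As drawn, the step reads `CC(C)[n:8]1[n:1][n:5][c:3](C(F)(F)F)[n:7]1>>CC(C)[N-:8][N+:7]#[C:3]C(F)(F)F.[N:1]#[N:5]`. The bonds C3-N5 and N8-N1 break, N1 and N5 end up as dinitrogen, and N8, N7 and C3 remain with the two groups. As drawn, from left to right, this step is a loss of dinitrogen from a 2,5-disubstituted tetrazole to a nitrile imine.

From the structures alone, one would expect the ring to open reluctantly. The forecaster reasoned that the stabilized ring would resist opening. The gain from the new nitrogen-nitrogen triple bond should come only once C3-N5 and N8-N1 had stretched. The trifluoromethyl group should weaken C3-N5 slightly, and the isopropyl group should support the developing charge on N8, but neither effect should count for much. For the overall balance, the forecaster reasoned that the new triple bonds would be set against the lost ring stabilization and a high-energy dipole. The products should lie above the reactant, and they should do so by less than the barrier.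

Energies are given in electronic energy at ωB97M-V/def2-TZVP//B3LYP-D3(BJ)/def2-SVP in the gas phase, unless something else is named, and a barrier is counted from the minimum at the reactant end of the path. For the step as drawn, the calculation gives a 53.3 kcal/mol barrier in electronic energy above the minimum at the reactant end of the path at ωB97M-V/def2-TZVP//B3LYP-D3(BJ)/def2-SVP in the gas phase. The blind forecast of 42.0 kcal/mol for the barrier in electronic energy above the minimum at the reactant end of the path at ωB97M-V/def2-TZVP//B3LYP-D3(BJ)/def2-SVP in the gas phase was 11.3 kcal/mol too low.

The saddle point of this step can be quoted in several kinds of energy, and each kind has its own number. Zero-point energy comes next, with a 49.6 kcal/mol barrier in electronic energy with zero-point energy above the minimum at the reactant end of the path at ωB97M-V/def2-TZVP//B3LYP-D3(BJ)/def2-SVP in the gas phase. The enthalpy of activation is the heat that must be taken up at constant pressure to carry a mole of reactant from its minimum to the saddle point. For that quantity the computed value is a 50.2 kcal/mol barrier in enthalpy above the minimum at the reactant end of the path at ωB97M-V/def2-TZVP//B3LYP-D3(BJ)/def2-SVP in the gas phase. Free energy brings a 49.5 kcal/mol barrier in free energy (harmonic, 1 atm) above the minimum at the reactant end of the path at ωB97M-V/def2-TZVP//B3LYP-D3(BJ)/def2-SVP in the gas phase. Going from electronic energy to free energy (harmonic, 1 atm) at B3LYP-D3(BJ)/def2-SVP in the gas phase lowers the barrier, counted from the minimum at the reactant end of the path, by 3.8 kcal/mol. With the low modes treated after Grimme, the calculation arrives at a 49.3 kcal/mol barrier in free energy (low modes after Grimme, 1 atm) above the minimum at the reactant end of the path at ωB97M-V/def2-TZVP//B3LYP-D3(BJ)/def2-SVP in the gas phase. The standard state comes at the end of this sequence. On the molar scale, the harmonic treatment returns a 49.5 kcal/mol barrier in free energy (harmonic, 1 M) above the minimum at the reactant end of the path at ωB97M-V/def2-TZVP//B3LYP-D3(BJ)/def2-SVP in the gas phase. The Grimme treatment on that scale returns a 49.3 kcal/mol barrier in free energy (low modes after Grimme, 1 M) above the minimum at the reactant end of the path at ωB97M-V/def2-TZVP//B3LYP-D3(BJ)/def2-SVP in the gas phase.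

What remains is where the step leads. The step carries a 23.9 kcal/mol reaction energy in electronic energy between the minima at the two ends of the path at B3LYP-D3(BJ)/def2-SVP in the gas phase. It also carries a 25.5 kcal/mol reaction energy in electronic energy between the minima at the two ends of the path at ωB97M-V/def2-TZVP//B3LYP-D3(BJ)/def2-SVP in the gas phase. The blind forecast of 18.0 kcal/mol for the reaction energy in electronic energy between the minima at the two ends of the path at ωB97M-V/def2-TZVP//B3LYP-D3(BJ)/def2-SVP in the gas phase was 7.5 kcal/mol too low.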